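`[H]/N=[C:2](\N)[N:8]=[C:4](N)[NH2:7]`

The bonds that change lie in a ring of four atoms, C2, N8, C4 and N7, and this ring is the shape of the transition state. The reactant is `[H]/N=[C:2](\N)[N:8]=[C:4](N)[NH2:7]`. In it N8 is the bridge between two carbon atoms: it is drawn with a single bond to C2 and a double bond to C4. Each of these carbons carries further nitrogen groups. C2 holds an imine nitrogen and an amino group, C4 holds two amino groups, and one of the latter is N7. The products are `N[C:4]#[N:8]` and `N=[C:2](N)[NH2:7]`. Reading from one side to the other, the amino group N7 moves from C4 to C2, and the bridge at N8 is cut on the side of C2. In terms of the labels, C2-N7 forms, C2-N8 breaks and C4-N7 breaks. N8 stays on C4, and the C4-N8 bond, drawn double in the reactant, is drawn triple in the cyano group of the product. N7 keeps both of its hydrogen atoms throughout, so the hydrogen atoms take no part in the exchange.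

Three questions are open. How high is the barrier of such an exchange within a ring of four atoms? Where on the path does the transition state lie? And how do the new bond to N7 and the old one stand relative to each other at that place?

Two conventions are needed to follow the path. For the energies, barriers are counted from the minimum at the reactant end of the path; unless something else is named they are given in electronic energy, in the gas phase, at B3LYP-D3(BJ)/def2-SVP. For the bonds, bond orders are Wiberg bond orders in the IAO basis and charges are IAO charges.

The place to look at near the reactant end is the gap between C2 and N7, set beside the other two contacts of the ring: at 25% of the stretch of the path in which the bonds change the electronic energy at B3LYP-D3(BJ)/def2-SVP in the gas phase is 23.6 kcal/mol above the minimum at the reactant end of the path, with C2-N7 at 2.39 Å (bond order 0.01), C2-N8 at 1.43 Å (1.02), C4-N7 at 1.39 Å (1.12).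

The next thing to locate is the top of the profile. In the calculation the transition state comes at 65% of the stretch of the path in which the bonds change, and judged by how far the bond changes have come, the transition state is central. The computed profile has a barrier in electronic energy above the minimum at the reactant end of the path at B3LYP-D3(BJ)/def2-SVP in the gas phase that comes to 87.1 kcal/mol. A single-point energy on the same geometries yields a barrier in electronic energy above the minimum at the reactant end of the path at ωB97M-V/def2-TZVP//B3LYP-D3(BJ)/def2-SVP in the gas phase that comes to 82.3 kcal/mol. As for the two bonds of N7, C2-N7 is further along than C4-N7 at the transition state. Regarding the shape of the profile, the path has a single stage.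

What remains is the product end, where the same three distances tell how the two fragments stand to each other: at 100% of the stretch of the path in which the bonds change the electronic energy at B3LYP-D3(BJ)/def2-SVP in the gas phase is 52.6 kcal/mol above the minimum at the reactant end of the path, with C2-N7 at 1.42 Å (bond order 1.02), C2-N8 at 2.54 Å (0.01), C4-N7 at 2.09 Å (0.16).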